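The reactant `C[C:7](C)([C:2]#N)[C@H:4](O)[CH:9]=O` carries its reacting atoms in a short chain. C7 is a quaternary carbon that bears two methyl groups and the cyano group, whose carbon is C2. Its neighbour C4 bears a hydroxyl group and one hydrogen, and C4 is joined in turn to C9, the carbon of the aldehyde group. The products are the enol `C[C:7](C)=[CH:4]O` and the cyano-substituted aldehyde `N#[C:2][CH:9]=O`. To get from one side to the other, C7-C2 breaks and C4-C9 breaks, while C9-C2 forms as the new bond. C7-C4 rises to a double bond. No hydrogen moves, and the hydroxyl group stays on C4 throughout. The reacting atoms C2, C7, C4 and C9 form a ring of four atoms at the transition state.

From the structures alone, the forecaster reasoned that the cyano group would have to be partly freed from C7 so that its carbon could reach C9. It thought that the two methyl groups on C7 should make this loosening easier, and it therefore expected C7-C2 to change before C9-C2. The forecaster pictured the release of C4-C9 as a separate event that would come after the transfer of the cyano group. The path should thus run in two stages, in the forecaster's view. The transition state was expected to be central, with the cyano group caught between its two carbons. The forecaster judged that a neutral fragmentation without any assistance should be costly, and it guessed the barrier accordingly.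

Two conventions come before the numbers. For the energies, the level is B3LYP-D3(BJ)/def2-SVP in the gas phase and the energies are given in electronic energy, unless something else is named; a barrier is counted from the minimum at the reactant end of the path. For the bonds, bond orders are Wiberg bond orders in the IAO basis.

The walk along the path starts on the reactant side of the saddle point, where the thing to look at is the position of C2 between C7 and C9, with the backbone bond C4-C9 beside it: 24% into the stretch of the path in which the bonds change, the electronic energy at B3LYP-D3(BJ)/def2-SVP in the gas phase stands at 48.3 kcal/mol above the minimum at the reactant end of the path; C9-C2 is 2.01 Å long (bond order 0.23), C7-C2 is 1.87 Å long (0.70), C4-C9 is 1.55 Å long (0.91). Where does the top of the path lie? The transition state lies at 49% of the stretch of the path in which the bonds change. On the position of the saddle point, the blind forecast that the transition state would be central holds: judged by how far the bond changes have come, the transition state is central.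

The height of that top is the next question. The path's own level yields a barrier in electronic energy above the minimum at the reactant end of the path at B3LYP-D3(BJ)/def2-SVP in the gas phase that comes to 66.5 kcal/mol. A single-point energy on the same geometries gives a barrier in electronic energy above the minimum at the reactant end of the path at ωB97M-V/def2-TZVP//B3LYP-D3(BJ)/def2-SVP in the gas phase that comes to 71.1 kcal/mol. Set against the first of these, the blind forecast of 46.0 kcal/mol for the barrier in electronic energy above the minimum at the reactant end of the path at B3LYP-D3(BJ)/def2-SVP in the gas phase lies 20.5 kcal/mol under the calculated value.

Beyond the saddle point the attention moves to the backbone, and to what remains of the old contact of C2 with C7. Where do the four atoms stand close to the product end of the stretch? 97% into the stretch of the path in which the bonds change, the electronic energy at B3LYP-D3(BJ)/def2-SVP in the gas phase stands at 34.5 kcal/mol above the minimum at the reactant end of the path; C9-C2 is 1.47 Å long (bond order 1.00), C7-C2 is 2.54 Å long (0.02), C4-C9 is 2.19 Å long (0.18).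

Do the three bonds change one after the other? Concerning the backbone bond and the bond to the cyano group that is given up, along the path C4-C9 lags behind C7-C2. The new bond stands in the same relation to the backbone bond: along the path C4-C9 lags behind C9-C2. For the two bonds at C2 themselves, the blind forecast that C7-C2 would change before C9-C2 along the path has the numbers leaning in its favour: the bond orders on the reactant side of the saddle point put C7-C2 slightly ahead, though not by enough on every measure for a firm call. The forecast that the path would run in two stages does not hold: along the path the bonds change in one stage.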